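`COC(=O)C[C:7]#[N+:6][S-:8].c1cncc([C:5]#[CH:2])c1>>COC(=O)C[c:7]1[n:6][s:8][c:5](-c2cccnc2)[cH:2]1`

`COC(=O)C[C:7]#[N+:6][S-:8].FC(F)[C:5]#[CH:2]>>COC(=O)C[c:7]1[n:6][s:8][c:5](C(F)F)[cH:2]1`

The pair shown is made of two reactions of a single class: each time, from left to right as drawn, a 1,3-dipolar cycloaddition of a nitrile sulfide to an alkyne.

Same in both: the left-hand side carries one and the same nitrile sulfide, a methyl ester whose methylene carbon is bonded to C7, with C7 triple-bonded to N6 and N6 bonded to S8; formally N6 is positive and S8 negative. Its partner on that side is a terminal alkyne, C2 triple-bonded to C5, with hydrogen on C2. In the 3-pyridyl member C5 carries a 3-pyridyl ring, and in the difluoromethyl member it carries a difluoromethyl group. The right-hand side of each is a single neutral molecule with a new five-membered ring, running C7, N6, S8, C5, C2 and back to C7. Two bonds form, the same two in both members: C7-C2 and S8-C5. No atom leaves, and the drawing has no bond that breaks. C7-N6 and C2-C5 are triple on the left-hand side and ring bonds on the right-hand side, and the formal charges on N6 and S8 are gone. The one group changed is the one on C5: 3-pyridyl, joined through a ring carbon, against difluoromethyl, joined through the carbon that bears the two fluorines. It sits directly on an atom whose bonds change, on both sides: on the left on an alkyne carbon, on the right on the ring carbon bonded to S8 and C2.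

The same structures, optimised at B3LYP-D3(BJ)/def2-SVP, are used for both kinds of energy, and the harmonic frequencies come from that level; right-hand side less left-hand side, taken between the separate, relaxed molecules of the two sides: that is either member's reaction energy; neither the level nor the medium changes: each number is a reaction energy at B3LYP-D3(BJ)/def2-SVP in the gas phase; a difference of 1.0 kcal/mol or less is too close to call; above that, the lower reaction energy is the more negative or less positive one; the conditions behind a free energy are an ideal gas at 1 atm for each molecule, and 298.15 K; both reactions join two molecules into one; the entropy lost with the free motion of two molecules enters only the free energy, with a plus sign.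

The 3-pyridyl member has a reaction energy of -84.2 kcal/mol in electronic energy, the difluoromethyl member one of -87.2 kcal/mol, so that the difluoromethyl member lies 3.0 kcal/mol lower.

In free energy, -66.1 kcal/mol is computed as the reaction energy of the 3-pyridyl member, -69.2 kcal/mol as that of the difluoromethyl member, so that the difluoromethyl member lies 3.1 kcal/mol lower.

Subtracting the 3-pyridyl member's reaction energy from the difluoromethyl member's gives the energy of a formal exchange: the difluoromethyl member's reaction forwards, the 3-pyridyl member's backwards.

On going from electronic energy to free energy the reaction energy of the 3-pyridyl member shifts by +18.1 kcal/mol, the one of the difluoromethyl member by +18.0 kcal/mol; that takes the difference from -3.0 kcal/mol to -3.1 kcal/mol: a change of 0.1 kcal/mol.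

The count for this class covers 434 pairs built from 325 reactions: one reaction energy shifts by 17.2 kcal/mol and a pair's difference by 0.4 kcal/mol (median sizes); in eight pairs out of ten the difference changes by 0.9 kcal/mol at most; for the 229 pairs that can be ranked in electronic energy, the ranking in free energy is the same in 205, reversed in none and too close to call in 24; this pair was itself counted for the class.

Given a further pair from this class, the difference in electronic energy is kept as the estimate in free energy, with 0.9 kcal/mol either way covering eight cases out of ten; in 205 of the 229 ranked pairs the lower member stays the same; a difference changes by 0.4 kcal/mol in the median, a reaction energy on its own shifts by 17.2 kcal/mol: at least twice as much; the accuracy of the harmonic treatment is not what these counts test.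

This pair: a change of 0.1 kcal/mol in the difference, within the 0.9 kcal/mol that covers eight pairs in ten; the ranking is the same both times: the difluoromethyl member lies lower in electronic energy and in free energy.

How often such an estimate holds was counted on some computed cases of the class; for further cases it may hold less often.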